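Student: How high is the barrier for opening this small lactam ring, and how near did a forecast made from the structures alone come?

Begin with what the forecaster could see, and what not. It had the two drawn structures, the ring `O=C1C=CN1` and the open chain `[H]/N=C/C=C=O`, and the list of bonds that change. It had no geometry, no energy and no bond order from any calculation. With labels the step is `O=[C:5]1[CH:8]=[CH:6][NH:9]1>>[H]/[N:9]=[CH:6]/[CH:8]=[C:5]=O`. The drawing shows a ring of four atoms, C5, C8, C6 and N9, with the carbonyl oxygen on C5 and a hydrogen on N9. N9-C5 breaks. C5-C8 rises to a double bond, C6-C8 drops to a single bond, and N9-C6 rises to a double bond. The chain that results carries a ketene end at C5 and an imine end at N9.

Now the reasoning. The forecaster reasoned that two effects would pull against each other. The small ring should help the opening along. Against that, the forecaster argued that the bond to be cut is an amide bond with some double-bond character. The forecaster thought that the ketene product would be high in energy, so it expected a climb like that of the all-carbon ring opening or somewhat above it. For the geometry, the forecaster assumed that the amide bond would have to stretch a good way before the new pi system could form. The forecaster judged that bond breaking and pi reorganisation should go on side by side, so it expected a saddle point in the middle of the path.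

Next, the computed structures. At the start the optimised ring has N9-C5 at 1.48 Å at the reactant end of the path, and the saddle point shows N9-C5 at 1.86 Å at the transition state. On this distance, the forecast of 2.05 Å for N9-C5 is 0.19 Å longer than the calculated value.

A word on definitions comes next: the charges are IAO charges and the bond orders are of Wiberg's kind, in the IAO basis, at B3LYP-D3(BJ)/def2-SVP. The saddle point, where the reacting atoms form a ring of four atoms, carries a bond order of 0.53 for N9-C5 at the transition state and a bond order of 1.48 for N9-C6. The two carbon-carbon bonds of the ring show a bond order of 1.26 for C5-C8 and a bond order of 1.35 for C6-C8. As a measure of progress, N9-C5 stands at 47% of its change in bond order. The blind forecast that the transition state would be central holds: this is a central transition state.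

Last, your question about the height. For the energies, what follows is electronic energy at ωB97M-V/def2-TZVP on geometries from B3LYP-D3(BJ)/def2-SVP in the gas phase wherever nothing else is named, with each barrier counted from the minimum at the reactant end of the path. Across the whole step the calculation finds a reaction energy in electronic energy between the minima at the two ends of the path at ωB97M-V/def2-TZVP//B3LYP-D3(BJ)/def2-SVP in the gas phase that comes to -10.6 kcal/mol. At this level the ketene product lies below the ring, lower in energy than the forecaster had guessed. The climb to the saddle point is a barrier in electronic energy above the minimum at the reactant end of the path at ωB97M-V/def2-TZVP//B3LYP-D3(BJ)/def2-SVP in the gas phase that comes to 9.9 kcal/mol. Against that number, the blind forecast of 34.0 kcal/mol for the barrier in electronic energy above the minimum at the reactant end of the path at ωB97M-V/def2-TZVP//B3LYP-D3(BJ)/def2-SVP in the gas phase lies 24.1 kcal/mol over the calculated value.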